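The ketene `O=[C:5]=[C:8](Cl)Cl` has two reactive carbons: C5 is the carbonyl carbon, bonded to oxygen, and C8 carries two chlorine atoms. The alkyne `CCC[C:6]#[C:9]CC` has a triple bond between C6 and C9. C6 carries a propyl group and C9 an ethyl group. Each alkyne carbon carries one chain and no hydrogen, so the only thing that distinguishes C6 from C9 in the drawing is the length of that chain. The two chains differ by a single methylene unit. The propyl group is the heavier of the two and the ethyl group the lighter, and the alkyne carbons are named after them: the heavier-group carbon and the lighter-group carbon.

Each ketene carbon has to find a partner on the alkyne, and there are two ways of pairing them. On the heavier-group carbon to carbonyl carbon path, drawn as `O=[C:5]=[C:8](Cl)Cl.CCC[C:6]#[C:9]CC>>CCC[C:6]1=[C:9](CC)[C:8](Cl)(Cl)[C:5]1=O`, the new bonds are C5-C6 and C8-C9. On the lighter-group carbon to carbonyl carbon path, drawn as `O=[C:5]=[C:8](Cl)Cl.CCC[C:6]#[C:9]CC>>CCC[C:6]1=[C:9](CC)[C:5](=O)[C:8]1(Cl)Cl`, the new bonds are C5-C9 and C8-C6. Two bonds form on each path. In both cases C8-C5 drops to a single bond and C6-C9 drops to a double bond. Each product is a four-membered ring. In `CCCC1=C(CC)C(Cl)(Cl)C1=O` the ketone carbon is bonded to the ring carbon with the propyl group, and in `CCCC1=C(CC)C(=O)C1(Cl)Cl` it is bonded to the ring carbon with the ethyl group.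

The drawings leave several questions open. For the bonds of these two paths, by bond order is meant the Wiberg bond order in the IAO basis, at B3LYP-D3(BJ)/def2-SVP. Do the two new bonds of a path grow at the same pace, or does one of them run ahead? How high does each path climb from the separated molecules? Does one methylene unit in a chain separate the two paths at all?

Take the heavier-group carbon to carbonyl carbon path. Its optimised structure has 2.78 Å for C8-C9 and 1.74 Å for C5-C6 at the transition state of the heavier-group carbon to carbonyl carbon path. Read by bond order, C5-C6 has covered 53% of the way to its product bond order, and C8-C9 has covered 11% of the way to its product bond order.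

Now the lighter-group carbon to carbonyl carbon path. Its optimised structure has 2.80 Å for C8-C6 and 1.79 Å for C5-C9 at the transition state of the lighter-group carbon to carbonyl carbon path. Read by bond order, C5-C9 has covered 48% of the way to its product bond order, and C8-C6 has covered 9% of the way to its product bond order.

With both structures in hand, their heights come next. Unless the sentence names something else, read every energy as electronic energy at ωB97M-V/def2-TZVP on geometries from B3LYP-D3(BJ)/def2-SVP in the gas phase and every barrier as measured from the separated molecules. Set side by side in the calculation, from the heavier-group carbon to carbonyl carbon path to the lighter-group carbon to carbonyl carbon path the barrier in electronic energy above the separated molecules at ωB97M-V/def2-TZVP//B3LYP-D3(BJ)/def2-SVP in the gas phase goes down by 1.4 kcal/mol, from 10.2 kcal/mol to 8.8 kcal/mol. On these numbers, the lighter-group carbon to carbonyl carbon path is favoured over the heavier-group carbon to carbonyl carbon path, of the paths computed.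

How do the two transition states compare, one feature at a time? Where do they stand on the way from reactants to products? In the calculation, the transition state is early in both paths. What do the distances of the two new bonds look like on each path? C8-C9 at the transition state of the heavier-group carbon to carbonyl carbon path, 2.78 Å, is longer than C5-C6, 1.74 Å. In the same way, C5-C9 at the transition state of the lighter-group carbon to carbonyl carbon path, 1.79 Å, is shorter than C8-C6, 2.80 Å. And how do the new bonds compare in progress? C5-C6 is further along than C8-C9 at the transition state of the heavier-group carbon to carbonyl carbon path, and at the transition state of the lighter-group carbon to carbonyl carbon path, C8-C6 is less advanced than C5-C9.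

The two rings remain to be compared. Do they differ in energy? The reaction energy in electronic energy between the separate, relaxed molecules of the two sides at ωB97M-V/def2-TZVP//B3LYP-D3(BJ)/def2-SVP in the gas phase on the heavier-group carbon to carbonyl carbon path, -58.9 kcal/mol, and that on the lighter-group carbon to carbonyl carbon path, -59.3 kcal/mol, are about the same.

The saddle points can also be read on the energies of the geometry optimisation itself. The barrier in electronic energy above the separated molecules at B3LYP-D3(BJ)/def2-SVP in the gas phase on the lighter-group carbon to carbonyl carbon path, 3.0 kcal/mol, is lower than that on the heavier-group carbon to carbonyl carbon path, 4.6 kcal/mol.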